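`CCC(=O)[N-:2][N+:4](C)=[CH2:7].C[Se][CH:3]=[CH2:8]`

In the drawn structures, N2 has a negative formal charge and bears a propanoyl group. Its neighbour N4 has a positive formal charge and carries a methyl group and a double bond to the methylene end C7. In the alkene, the methylseleno group stands on C3, whose double-bond partner is the terminal carbon C8. The reaction as drawn is `CCC(=O)[N-:2][N+:4](C)=[CH2:7].C[Se][CH:3]=[CH2:8]>>CCC(=O)[N:2]1[N:4](C)[CH2:7][CH2:8][C@@H:3]1[Se]C`. As drawn, from left to right, this step is a 1,3-dipolar cycloaddition of an azomethine imine to an alkene. C7-C8 and N2-C3 form in the same step. C7-N4 drops to a single bond, and C8-C3 drops to a single bond. The product contains a five-membered ring with both nitrogens side by side. The transition state is endo, with methylseleno as the reference group.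

How high is this saddle point? How does its height depend on the kind of energy, and from which starting point is it counted? Unless something else is named, an energy here is an electronic energy at ωB97M-V/def2-TZVP on geometries from B3LYP-D3(BJ)/def2-SVP in the gas phase and a barrier is counted from the separated molecules. The step has an 8.6 kcal/mol barrier above the separated molecules, in electronic energy at ωB97M-V/def2-TZVP//B3LYP-D3(BJ)/def2-SVP in the gas phase. Zero-point energy brings a 10.0 kcal/mol barrier above the separated molecules, in electronic energy with zero-point energy at ωB97M-V/def2-TZVP//B3LYP-D3(BJ)/def2-SVP in the gas phase. Enthalpy gives a 9.5 kcal/mol barrier above the separated molecules, in enthalpy at ωB97M-V/def2-TZVP//B3LYP-D3(BJ)/def2-SVP in the gas phase.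

The free energy of activation is the free-energy difference between the transition state and the reactants in their standard state. The harmonic treatment gives a 23.7 kcal/mol barrier above the separated molecules, in free energy (harmonic, 1 atm) at ωB97M-V/def2-TZVP//B3LYP-D3(BJ)/def2-SVP in the gas phase. The treatment of low modes gives a 24.0 kcal/mol barrier above the separated molecules, in free energy (low modes after Grimme, 1 atm) at ωB97M-V/def2-TZVP//B3LYP-D3(BJ)/def2-SVP in the gas phase. With the other standard state, the calculation arrives at a 21.8 kcal/mol barrier above the separated molecules, in free energy (harmonic, 1 M) at ωB97M-V/def2-TZVP//B3LYP-D3(BJ)/def2-SVP in the gas phase, and at a 22.1 kcal/mol barrier above the separated molecules, in free energy (low modes after Grimme, 1 M) at ωB97M-V/def2-TZVP//B3LYP-D3(BJ)/def2-SVP in the gas phase.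

The two molecules also form a complex, which offers a second starting point. From there the step has a 12.5 kcal/mol barrier above the complex of the two partners, in electronic energy at ωB97M-V/def2-TZVP//B3LYP-D3(BJ)/def2-SVP in the gas phase. The free-energy count from that complex comes to a 16.0 kcal/mol barrier above the complex of the two partners, in free energy (harmonic, 1 M) at ωB97M-V/def2-TZVP//B3LYP-D3(BJ)/def2-SVP in the gas phase. Counted from the complex of the two partners the barrier in electronic energy at B3LYP-D3(BJ)/def2-SVP in the gas phase is 5.9 kcal/mol higher than counted from the separated molecules. The depth of the complex is no sharp number here: in a double-zeta basis close partners borrow each other's basis functions, and that lowers both the complex and the transition state by a few kcal/mol against the separated molecules.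

The step leads to the ring. The path has a reaction energy that comes to -36.3 kcal/mol between the minima at the two ends of the path, in electronic energy at B3LYP-D3(BJ)/def2-SVP in the gas phase. The path also has a reaction energy that comes to -39.8 kcal/mol between the minima at the two ends of the path, in electronic energy at ωB97M-V/def2-TZVP//B3LYP-D3(BJ)/def2-SVP in the gas phase.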